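For the step `c1(OC)cccc(c1)CSc1nnc(NC(=O)c2ccc(cc2)-[c:6]2[n:10][n:8][c:9](C)[n:1][n:11]2)s1.O([CH:2]=[CH2:5])C>>c1(cc(OC)ccc1)CSc1sc(nn1)NC(=O)c1ccc([C@:6]23[CH2:5][C@@H:2](OC)[C@@:9]([N:8]=[N:10]3)([N:1]=[N:11]2)C)cc1`, which bonds change, what does the transition state look like, and how high is the barrier?

In the substrate, C6 carries an aryl group with an amide on it, and C9 carries a methyl group. Between these two carbons the ring runs through N11 and N1 on one side and through N10 and N8 on the other. In the methyl vinyl ether, C2 carries the methoxy group and C5 is the methylene end. Two bonds must form, C6-C5 and C9-C2. C5-C2 drops to a single bond, while N11-N1 and N8-N10 each rise to a double bond. The drawing shows a cycloaddition of an alkene to a tetrazine, as far as the bicycle that still holds nitrogen.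

The forecaster had the drawings, the changing bonds, the method and what was asked, and no number. The forecaster reasoned that the methoxy group would polarise the alkene and make C5 the nucleophilic end. It reasoned that C5 would attack C6. The forecaster thought the aryl group on C6 would stabilise negative charge developing in the ring. It expected positive charge to gather at C2, where the oxygen lone pair would stabilise it. The forecaster thought the methyl group on C9 and the methoxy group on C2 would delay closure of C9-C2. It expected an asynchronous transition state with C6-C5 the shorter of the two new bonds. For the barrier, the forecaster thought the ring would have to pucker into a boat. It reasoned that the methyl and aryl groups would be weak activators. It also reasoned that the barrier would include the attraction lost between the bound partners. The source of both energies and geometries is OrbMol v2 (a neural network potential). The potential aims to copy ωB97M-V/def2-TZVPD. Energies and geometries both carry a correction from a small network trained on like steps at the potential's target DFT level.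

Turning to the calculation, the two new bonds have lengths of 2.00 Å for C6-C5 and 2.21 Å for C9-C2 in the transition state. The guess of 2.05 Å for C6-C5 was 0.05 Å too long. On the bond at the methyl-bearing ring carbon, the guess of 2.48 Å for C9-C2 turned out 0.27 Å too long.

GFN2-xTB gave charges and Wiberg bond orders. The two new bonds carry C6-C5 with a bond order of 0.41 at the transition state and C9-C2 with a bond order of 0.25. The alkene bond stands at C5-C2 with a bond order of 1.43. The two nitrogen-nitrogen bonds show N11-N1 with a bond order of 1.56 and N8-N10 with a bond order of 1.54. At C6 the ring bonds are C6-N11 with a bond order of 1.17 and C6-N10 with a bond order of 1.19. At C9 they are N1-C9 with a bond order of 1.24 and C9-N8 with a bond order of 1.25.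

Which partner gives electrons? The methyl vinyl ether has given up electron density at the saddle point, and the substrate has taken up electron density at the transition state.

How large is the barrier? Gas-phase electronic energy is meant, counted from the complex of the two partners. For this step the computation shows a 21.6 kcal/mol barrier. The blind forecast of 17.0 kcal/mol for the barrier ended up 4.6 kcal/mol too low. The overall balance of the step is a reaction energy that comes to -10.5 kcal/mol from the first minimum to the last. A single conformer and arrangement of the partners was followed, and a lower one may exist.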